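`C[C@@H:1]1[CH2:4][C:9](c2c(F)c(F)c(F)c(F)c2F)=[N:8]1>>C/[CH:1]=[N:8]/[C:9](c1c(F)c(F)c(F)c(F)c1F)=[CH2:4]`

`C[C@@H:1]1[CH2:4][C:9](C(=O)C(F)(F)F)=[N:8]1>>C/[CH:1]=[N:8]/[C:9](C(=O)C(F)(F)F)=[CH2:4]`

Read from left to right, both reactions drawn here are of one class: each is a four-electron ring opening of a 1-azetine.

Single change between the two structures: the group on C9 is pentafluorophenyl in the pentafluorophenyl member and trifluoroacetyl in the trifluoroacetyl member. The rest of the drawing is shared. Each reactant is a four-membered ring of C1, C4, C9 and N8: three carbons and one nitrogen. C1 carries a methyl group and a hydrogen and is a stereocentre, C4 is a methylene, and C9 and N8 share the ring's double bond. In the pentafluorophenyl member, C9 is bonded to one carbon of a benzene ring whose other five positions all carry fluorine. In the trifluoroacetyl member, C9 is bonded to a carbonyl carbon, and that carbon carries a trifluoromethyl group.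

Bond changes, same for both: C4-C1 breaks, and no new bond forms. C4-C9 rises to a double bond, N8-C1 rises to a double bond, and C9-N8 drops to a single bond.

Where the group sits: on C9, an atom that neither gains nor loses a bonded neighbour, since it keeps C4, N8 and the group. Its ring neighbour C4 is one end of the broken bond; C1, the other end, is bonded to N8. As drawn, no bond inside either group changes.

Each product is an open chain running C1, N8, C9, C4, with the methyl group on C1, the changed group on C9, and C4 as a terminal methylene.

The geometries come from B3LYP-D3(BJ)/def2-SVP for both kinds of energy, the harmonic frequencies from the same level; a barrier means, for both members, the height above the reactant at its lowest located minimum; the numbers compared are barriers at B3LYP-D3(BJ)/def2-SVP in the gas phase; a gap is called only where it is larger than 1.0 kcal/mol; a free energy here means 298.15 K and an ideal gas at 1 atm for every molecule.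

The barriers in electronic energy are 32.6 kcal/mol for the pentafluorophenyl member and 30.1 kcal/mol for the trifluoroacetyl member: the trifluoroacetyl member has the lower barrier, by 2.5 kcal/mol.

In free energy the barrier is 30.2 kcal/mol for the pentafluorophenyl member and 27.8 kcal/mol for the trifluoroacetyl member: the trifluoroacetyl member has the lower barrier, by 2.4 kcal/mol.

The barriers move by -2.4 kcal/mol for the pentafluorophenyl member and by -2.3 kcal/mol for the trifluoroacetyl member between electronic energy and free energy; taken as the trifluoroacetyl member's barrier less the pentafluorophenyl member's, the gap is -2.5 kcal/mol in electronic energy and -2.4 kcal/mol in free energy, a move of 0.1 kcal/mol.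

Taking the counted pairs of the class together, 399 pairs of 336 reactions, the sizes of the moves have these medians: 1.6 kcal/mol for a barrier, 0.3 kcal/mol for a gap; for eight of ten gaps the move is 0.7 kcal/mol or less; among the 266 pairs with a called gap in electronic energy the order is the same in free energy for 251, the other way round for none and too close to call for 15; the count takes in this pair too.

Where a further pair of the class comes in, take the gap in electronic energy as the estimate of the gap in free energy, usually to within 0.7 kcal/mol; a barrier by itself moves by 1.6 kcal/mol in the median, at least twice as far as a gap (0.3 kcal/mol); what is counted is what the change of the kind of energy does to a pair's gap, not the error of the harmonic treatment.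

For this pair the gap's move is 0.1 kcal/mol: within the 0.7 kcal/mol that covers eight cases of ten; the trifluoroacetyl member has the lower barrier in electronic energy and in free energy alike: the order holds.

How often such an estimate holds was counted on some computed cases of the class; for further cases it may hold less often.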